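Both paths start from the same two molecules. The first, `C/[N:9]=[N+:1](\C)[N-:2]C(=O)C(F)(F)F`, is a chain of three nitrogens, N9, N1 and N2. N9 and N1 each carry a methyl group and are joined by a double bond; N1 has a formal positive charge, and N2, which bears the trifluoroacetyl group, has a formal negative charge. The second, `c1ccc([C:3]#[CH:8])nc1`, is a pyridine ring with an ethynyl group on the carbon beside the ring nitrogen. C3 is the alkyne carbon bonded to the pyridine ring, and C8 is the terminal alkyne carbon, with its hydrogen.

What happens on either path? The two ends of the nitrogen chain each bond to one alkyne carbon. N9-N1 drops to a single bond, and the triple bond between C3 and C8 becomes a double bond. Both products hold a ring of five atoms: N9, N1, N2, C3 and C8. At the transition state of each path, the reacting atoms form a ring of five atoms.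

Which carbon goes to which nitrogen? That is the fork. On path 1, N9-C8 and N2-C3 form, and the carbon bearing the pyridine ring ends up bonded to N2: `C/[N:9]=[N+:1](\C)[N-:2]C(=O)C(F)(F)F.c1ccc([C:3]#[CH:8])nc1>>C[N:9]1[N:1](C)[N:2](C(=O)C(F)(F)F)[C:3](c2ccccn2)=[CH:8]1`. On path 2, N9-C3 and N2-C8 form, and the carbon bearing the pyridine ring ends up bonded to N9: `C/[N:9]=[N+:1](\C)[N-:2]C(=O)C(F)(F)F.c1ccc([C:3]#[CH:8])nc1>>C[N:9]1[N:1](C)[N:2](C(=O)C(F)(F)F)[CH:8]=[C:3]1c1ccccn1`. How high is each barrier, and in what do the two transition states differ?

What charge do the alkyne carbons carry on the way to each ring? Charges are IAO charges and bond orders are Wiberg bond orders in the IAO basis, at B3LYP-D3(BJ)/def2-SVP. Path 1 has C8 with a charge of -0.18 e at the transition state of path 1, beside C3 with a charge of -0.01 e.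

And with the alkyne turned round? Path 2 has C3 with a charge of -0.05 e at the transition state of path 2, beside C8 with a charge of -0.15 e.

Now the barriers. What follows is electronic energy at ωB97M-V/def2-TZVP on geometries from B3LYP-D3(BJ)/def2-SVP in the gas phase wherever nothing else is named, with each barrier counted from the separated molecules. Setting the two paths side by side, going from path 1 to path 2 lowers the barrier in electronic energy above the separated molecules at ωB97M-V/def2-TZVP//B3LYP-D3(BJ)/def2-SVP in the gas phase by 1.8 kcal/mol, from 10.7 kcal/mol to 8.9 kcal/mol. Path 2 is favoured over path 1, of the paths computed.

Where on the way to the products do the transition states stand? In the calculation, the transition state is early in both paths.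

How far have the forming bonds come, and what of the charge on the nitrogen bearing a methyl group at the end of the chain? The two paths are about the same in the mean share of their change in bond order that the two forming bonds have made and the charge on N9, all at the transition state.

What of the nitrogen bearing the trifluoroacetyl group? The charge on N2 at the transition state of path 1, -0.26 e, is more negative than that at the transition state of path 2, -0.23 e.

How evenly do the two new bonds form on each path? The synchronicity at the transition state of path 2, 0.87, is larger than that at the transition state of path 1, 0.74.

Do the products separate the paths? The reaction energy in electronic energy between the separate, relaxed molecules of the two sides at ωB97M-V/def2-TZVP//B3LYP-D3(BJ)/def2-SVP in the gas phase on path 1, -64.6 kcal/mol, and that on path 2, -65.4 kcal/mol, are about the same.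

What of the two barriers with the method used for the geometries? There, the barrier in electronic energy above the separated molecules at B3LYP-D3(BJ)/def2-SVP in the gas phase on path 2, 2.3 kcal/mol, is lower than that on path 1, 3.9 kcal/mol.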